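`[c:1]1([C:8]([NH:2][c:5]2c(ccc([cH:7]2)F)F)=[O:6])[n:4]c2n(cc(-c3ccccn3)cc2)c1`

Both sides of the step share one set of bonds: the carbonyl carbon C8 carries O6, N2 and, through C1, the fused bicyclic heteroaryl group, while N2 carries H2 and, through C5, the fluorinated phenyl ring. The ring nitrogen N4 is bonded to C1 and belongs to the heteroaryl group, which also bears a pyridyl substituent. On the phenyl ring, C7 is bonded to C5, and a fluorine sits on the other ring carbon next to C5. The molecule is drawn here: `[c:1]1([C:8]([NH:2][c:5]2c(ccc([cH:7]2)F)F)=[O:6])[n:4]c2n(cc(-c3ccccn3)cc2)c1` The moving part is C8-N2, the link between the carbonyl carbon and the nitrogen. The motion is a rotation around the carbon-nitrogen bond of an N-aryl amide. C5 and H2 trade places: C5 is on the side of O6 at the start, H2 at the end. Behind both energies and geometries stands a neural network potential named OrbMol v2.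

The forecaster took the starting form for the usual, favoured arrangement of a secondary amide, further helped by a weak contact between H2 and the ring nitrogen N4 and by the nearby ortho fluorine. It judged that the hydrogen on C7 could lean toward O6 and keep the whole aryl amide flat and conjugated. In the final form it saw these contacts lost, the two rings pressing on each other and the aryl ring forced out of plane, with the carbonyl dipole and N4 interacting less well, and it therefore placed the end clearly uphill, by more than for a simple anilide. For the barrier it reasoned that twisting about C8-N2 broke the donation of the nitrogen lone pair into the carbonyl, a donation already weakened by the electron-poor fluorinated ring and by the link between the carbonyl and the heteroaryl group. Both effects argued for a barrier below that of a plain amide, though the lost contacts of the starting form added some back. At the saddle point it pictured N2 pyramidalising and C8-N2 becoming essentially a single bond.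

The calculation gives the following energies. Gas-phase electronic energy is meant, measured from the starting form, unless said otherwise. The step demands a climb of 16.5 kcal/mol in electronic energy to the saddle point and carries a barrier of 15.7 kcal/mol in free energy at 298 K, low modes after Grimme. The path started from a single initial conformer. Counted from the start, the final form is 4.6 kcal/mol higher in electronic energy. In free energy at 298 K, the end minus the start is 4.3 kcal/mol. That leaves 11.9 kcal/mol in electronic energy for the reverse step.

The geometry along the path can be read in turn. The torsion O6-C8-N2-H2 is about -175° at the start, 71° in the transition structure and about 10° at the end. The torsion O6-C8-N2-C5 runs from about 0° at the start to -66° in the transition structure and to about -165° at the end. C8-N2 runs from 1.37 Å at the start to 1.44 Å in the transition structure and to 1.37 Å at the end. The sum of the three bond angles at N2 goes from 359° at the start to about 345° at the transition state and to 360° at the end. Only one of the two paths over the top was computed. At the transition state both groups on N2 lean toward O6, one on each face of the carbonyl plane. At the saddle point C8-C1 measures 1.47 Å; it is 1.49 Å at the start and 1.49 Å at the end. At the start C8-O6 is 1.21 Å, at the saddle point 1.20 Å, at the end 1.22 Å. The group joined through N2-C5 turns as well. The tilt about N2-C5, counted from flat, reads about 30° in the transition state, against about 55° at the start and about 40° at the end. The forecaster's guess of a flat aryl amide at the start did not hold for the conformer computed. At the transition state the contact H2···N4 measures 3.5 Å; it is 2.3 Å at the start and 3.9 Å at the end. The potential was built to copy ωB97M-V with def2-TZVPD.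

The forecast can now be scored. For the barrier in electronic energy the guess stood at 18.0 kcal/mol, 1.5 kcal/mol too high. On the end minus the start in electronic energy the forecaster offered 7.5 kcal/mol, which is 2.9 kcal/mol too high. For the axis at the transition state the guess, 1.44 Å, equals what was computed.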